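A: The cationic carbon carries two vinyl groups and an ortho-methoxyphenyl ring: `COc1ccccc1[C+]([CH:8]=[CH2:3])[CH:2]=[CH2:1]>>COc1ccccc1C1=[CH:2][CH2:1][CH2:3][CH+:8]1`. Next to it stand the vinyl carbons C8 and C2, and their methylene ends are C3 and C1.

B: Which bonds change?

A: C3-C1 forms between the two methylene ends. C3-C8 drops to a single bond, C2-C1 drops to a single bond, and the bond between C2 and the aryl-bearing carbon rises to a double bond. The product as drawn has a five-membered ring.

The step drawn here, read from left to right, is a 4 pi electrocyclic ring closure of a pentadienyl cation.

B: What would one expect from the structures alone?

A: The forecaster reasoned that the aryl ring and its oxygen lone pair should strongly stabilise the open cation. It reasoned that this stabilisation would be largely lost in the product. The forecaster expected the new sigma bond to release energy in return. It concluded that the two effects would oppose each other and leave the closure only modestly downhill.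

B: And the barrier?

A: The forecaster argued that the termini would sacrifice part of the ring's conjugation on their approach, which would raise the barrier. It judged that the closure should still be facile.

B: How do we count the climb?

A: Unless something else is named, an energy here is an electronic energy at ωB97M-V/def2-TZVP on geometries from B3LYP-D3(BJ)/def2-SVP in the gas phase, and a barrier is counted from the reactant at its lowest located minimum. On that footing the calculation finds an 11.8 kcal/mol barrier in electronic energy above the reactant at its lowest located minimum at ωB97M-V/def2-TZVP//B3LYP-D3(BJ)/def2-SVP in the gas phase. The blind forecast of 16.0 kcal/mol for the barrier in electronic energy above the reactant at its lowest located minimum at ωB97M-V/def2-TZVP//B3LYP-D3(BJ)/def2-SVP in the gas phase came out 4.2 kcal/mol too high.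

B: What about the zero-point energy?

A: With it the saddle point stands at an 11.1 kcal/mol barrier in electronic energy with zero-point energy above the reactant at its lowest located minimum at ωB97M-V/def2-TZVP//B3LYP-D3(BJ)/def2-SVP in the gas phase.

B: And enthalpy?

A: The enthalpy of activation is the difference in heat content between the saddle point and the reactant. Its value here is a 10.6 kcal/mol barrier in enthalpy above the reactant at its lowest located minimum at ωB97M-V/def2-TZVP//B3LYP-D3(BJ)/def2-SVP in the gas phase. Going from electronic energy to enthalpy at B3LYP-D3(BJ)/def2-SVP in the gas phase lowers the barrier, counted from the reactant at its lowest located minimum, by 1.3 kcal/mol.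

B: Now free energy.

A: The calculation has an 11.8 kcal/mol barrier in free energy (harmonic, 1 atm) above the reactant at its lowest located minimum at ωB97M-V/def2-TZVP//B3LYP-D3(BJ)/def2-SVP in the gas phase. Going from electronic energy to free energy (harmonic, 1 atm) at B3LYP-D3(BJ)/def2-SVP in the gas phase moves the barrier, counted from the reactant at its lowest located minimum, by 0.1 kcal/mol, which counts as about the same. A change of standard state brings an 11.8 kcal/mol barrier in free energy (harmonic, 1 M) above the reactant at its lowest located minimum at ωB97M-V/def2-TZVP//B3LYP-D3(BJ)/def2-SVP in the gas phase.

B: And the low modes?

A: Their treatment brings an 11.6 kcal/mol barrier in free energy (low modes after Grimme, 1 atm) above the reactant at its lowest located minimum at ωB97M-V/def2-TZVP//B3LYP-D3(BJ)/def2-SVP in the gas phase. The change of standard state then brings an 11.6 kcal/mol barrier in free energy (low modes after Grimme, 1 M) above the reactant at its lowest located minimum at ωB97M-V/def2-TZVP//B3LYP-D3(BJ)/def2-SVP in the gas phase.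

B: Is there another starting point?

A: Yes. The path itself shows an 11.8 kcal/mol barrier in electronic energy above the minimum at the reactant end of the path at ωB97M-V/def2-TZVP//B3LYP-D3(BJ)/def2-SVP in the gas phase.

B: Where does the step lead?

A: The closure delivers a -13.3 kcal/mol reaction energy in electronic energy between the minima at the two ends of the path at ωB97M-V/def2-TZVP//B3LYP-D3(BJ)/def2-SVP in the gas phase. Beside it stands a -8.6 kcal/mol reaction energy in electronic energy between the minima at the two ends of the path at B3LYP-D3(BJ)/def2-SVP in the gas phase. There is also a -13.4 kcal/mol reaction energy in electronic energy between the separate, relaxed molecules of the two sides at ωB97M-V/def2-TZVP//B3LYP-D3(BJ)/def2-SVP in the gas phase. The blind forecast of -4.0 kcal/mol for the reaction energy in electronic energy between the separate, relaxed molecules of the two sides at ωB97M-V/def2-TZVP//B3LYP-D3(BJ)/def2-SVP in the gas phase came out 9.4 kcal/mol too high.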